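Two bonds have to be made in `CC[N+:5](=[CH2:9])[O-:4].CO/[CH:1]=[CH:8]/C#N>>CC[N:5]1[CH2:9][C@@H:1](OC)[C@H:8](C#N)[O:4]1`: C9-C1 and O4-C8. No drawn bond has to break outright. C9-N5 drops to a single bond, and C1-C8 drops to a single bond.

As drawn, from left to right, this step is a 1,3-dipolar cycloaddition of a nitrone to an alkene.

I take the partners one at a time. In `[CH2:9]=[N+:5]([O-:4])CC`, N5 carries the ethyl group and the positive charge. It has a double bond to the methylene end C9 and a single bond to O4, and O4 bears the negative charge. So the two reacting ends of this partner are C9 and O4, with N5 between them.

Now `CO/[CH:1]=[CH:8]/C#N`. C1 and C8 are the two alkene carbons. C1 bears the methoxy group. C8 bears the cyano group.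

I check this against the product, `CC[N:5]1[CH2:9][C@@H:1](OC)[C@H:8](C#N)[O:4]1`. It holds a ring of five atoms. I walk around it: N5, C9, C1, C8, O4, and back to N5. C9 sits on the methoxy carbon. O4 sits on the cyano carbon. The ethyl group stays on N5, and the drawing carries neither charge. That settles the connectivity, and I move on to the path.

I fix the terms for what comes next: the level is B3LYP-D3(BJ)/def2-SVP in the gas phase and the energies are given in electronic energy, unless something else is named; a barrier is counted from the complex of the two partners. The bond orders are of Wiberg's kind, in the IAO basis.

This path runs through the endo transition state. Where does it lie? The transition state is reached at 46% of the stretch of the path in which the bonds change.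

How high is it? The calculation gives a 24.4 kcal/mol barrier above the complex of the two partners, in electronic energy at B3LYP-D3(BJ)/def2-SVP in the gas phase. Beside it stands a 27.5 kcal/mol barrier above the complex of the two partners, in electronic energy at ωB97M-V/def2-TZVP//B3LYP-D3(BJ)/def2-SVP in the gas phase.

How far have the bond changes come at that saddle point? Judged by how far the bond changes have come at the transition state, 43% on average (under 40% early, over 60% late), the transition state is central; the per cent of the stretch says where it lies on the way, which is another measure.

Which of the two new bonds has come further there? C9-C1 is further along than O4-C8 at the transition state.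

I stay with C9-C1 and O4-C8 and move on along the path: once 50% of the stretch of the path in which the bonds change lies behind, the electronic energy at B3LYP-D3(BJ)/def2-SVP in the gas phase has come to 24.1 kcal/mol above the complex of the two partners; C9-C1 measures 1.92 Å (bond order 0.58), O4-C8 measures 2.14 Å (0.36).

Do these two bonds change together or one after the other? Along the path O4-C8 lags behind C9-C1. The path has a single stage.

I read C9-C1 and O4-C8 once again: once 99% of the stretch of the path in which the bonds change lies behind, the electronic energy at B3LYP-D3(BJ)/def2-SVP in the gas phase has come to 0.5 kcal/mol below the complex of the two partners; C9-C1 measures 1.57 Å (bond order 0.94), O4-C8 measures 1.52 Å (0.89).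

The path goes on beyond the point at 99% of that stretch: the energy there is still 6.0 kcal/mol above the minimum at the product end of the path. The whole step has a reaction energy between the minima at the two ends of the path, in electronic energy at B3LYP-D3(BJ)/def2-SVP in the gas phase that comes to -6.5 kcal/mol.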